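`C=C([Si](C)(C)C)/[CH:2]=[CH:9]\[CH:8]=[CH:5]/[CH3:1]`

H1-C1 has to break and H1-C2 has to form. Those are the only bonds made or broken. I read the chain next. In `C=C(/[CH:2]=[CH:9]\[CH:8]=[CH:5]/[CH3:1])[Si](C)(C)C`, C1 is a methyl carbon on C5. The chain runs C1, C5, C8, C9, C2, which makes five carbons. C2 is joined to the carbon that carries the trimethylsilyl group and the methylene end. So H1 moves from one end of this chain to the other. The double bonds have to move as well. C1-C5 rises to a double bond. C8-C9 rises to a double bond. C5-C8 drops to a single bond. C9-C2 drops to a single bond. That gives me `[CH2:1]=[CH:5]/[CH:8]=[CH:9]\[CH2:2]C(=C)[Si](C)(C)C`, where C1 is a methylene end and C2 carries the former H1.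

Now the geometries. The saddle point and the minima on both sides were optimised at B3LYP-D3(BJ)/def2-SVP. Every other level here is a single point on those geometries. I have three questions. How high is the saddle point above the reactant? How far does that barrier differ from level to level? What does the reaction energy come to at each level?

I fix my terms before any number: energies are given in electronic energy at B3LYP-D3(BJ)/def2-SVP in the gas phase, unless something else is named, and a barrier is counted from the reactant at its lowest located minimum.

I take the shifts one level at a time. I begin with a switch of basis set alone: going from B3LYP-D3(BJ)/def2-SVP to B3LYP-D3(BJ)/6-31G(d)//B3LYP-D3(BJ)/def2-SVP, in electronic energy in the gas phase, raises the barrier, counted from the reactant at its lowest located minimum, by 1.6 kcal/mol. Next I keep the basis set and switch to another functional: going from B3LYP-D3(BJ)/def2-SVP to PBE0-D3(BJ)/def2-SVP//B3LYP-D3(BJ)/def2-SVP, in electronic energy in the gas phase, lowers the barrier, counted from the reactant at its lowest located minimum, by 1.6 kcal/mol. Now comes a level with another functional and another basis set: going from B3LYP-D3(BJ)/def2-SVP to ωB97M-V/def2-TZVP//B3LYP-D3(BJ)/def2-SVP, in electronic energy in the gas phase, raises the barrier, counted from the reactant at its lowest located minimum, by 2.8 kcal/mol. I close the round with one more such level: going from B3LYP-D3(BJ)/def2-SVP to ωB97X-D/6-311+G(d,p)//B3LYP-D3(BJ)/def2-SVP, in electronic energy in the gas phase, raises the barrier, counted from the reactant at its lowest located minimum, by 2.5 kcal/mol.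

Now the barriers themselves, in the same order of levels, with the geometry's own level at the head. In the calculation, on the geometries optimised at B3LYP-D3(BJ)/def2-SVP, the saddle point's and those of the minima on both sides, the barrier in electronic energy above the reactant at its lowest located minimum in the gas phase comes to 37.8 kcal/mol at B3LYP-D3(BJ)/def2-SVP, 39.4 kcal/mol at B3LYP-D3(BJ)/6-31G(d), 36.2 kcal/mol at PBE0-D3(BJ)/def2-SVP, 40.6 kcal/mol at ωB97M-V/def2-TZVP and 40.3 kcal/mol at ωB97X-D/6-311+G(d,p).

That leaves the reaction energies, in the same order. The calculation puts the step at a reaction energy of 3.5 kcal/mol in electronic energy between the separate, relaxed molecules of the two sides at B3LYP-D3(BJ)/def2-SVP in the gas phase. Next in the order comes a reaction energy of 3.7 kcal/mol in electronic energy between the separate, relaxed molecules of the two sides at B3LYP-D3(BJ)/6-31G(d)//B3LYP-D3(BJ)/def2-SVP in the gas phase. Then I have a reaction energy of 4.0 kcal/mol in electronic energy between the separate, relaxed molecules of the two sides at PBE0-D3(BJ)/def2-SVP//B3LYP-D3(BJ)/def2-SVP in the gas phase. The fourth entry is a reaction energy of 2.3 kcal/mol in electronic energy between the separate, relaxed molecules of the two sides at ωB97M-V/def2-TZVP//B3LYP-D3(BJ)/def2-SVP in the gas phase. The round ends with a reaction energy of 2.4 kcal/mol in electronic energy between the separate, relaxed molecules of the two sides at ωB97X-D/6-311+G(d,p)//B3LYP-D3(BJ)/def2-SVP in the gas phase.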